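Question: which path does the step `CC(C)C[C:7]1=[CH:6][CH:8]=[CH:3][S:1][C:2]1(C)C>>CC(C)C[C:7](/[CH:6]=[CH:8]\[CH:3]=[S:1])=[C:2](C)C` take, how high is its barrier, and where does its transition state lie?

C2 carries two methyl groups and is bonded to S1 and C7. C7 carries the isobutyl group and is doubly bonded to C6. C3 carries a hydrogen and is bonded to S1 and doubly bonded to C8, and C6 and C8 are joined by a single bond. The ring thus has six atoms: S1, C2, C7, C6, C8 and C3. As drawn, S1-C2 breaks. In the open chain, C2-C7, S1-C3 and C6-C8 each rise to a double bond, while C7-C6 and C8-C3 drop to a single bond.

The step drawn here, read from left to right, is a six-electron ring opening of a 2H-thiopyran, in which the bond from sulfur to the saturated ring carbon breaks, to an open-chain thiocarbonyl compound with a cis middle double bond.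

The forecaster reasoned that all these bond changes were coupled through a cyclic array of six electrons. It concluded that no intermediate could form and that the path should run in one stage through a single transition state. The forecaster expected the open chain to lie above the ring, since it judged the new carbon-sulfur double bond a poor trade for the lost single bond. It inferred that the transition state should be late, with S1-C2 largely broken and the new double bonds nearly formed. For the barrier, the forecaster looked to oxygen rings of this type. It reasoned that the sulfur ring should cost a similar amount or slightly less, because the longer, weaker bond to sulfur should be easier to stretch. It expected the two methyl groups on C2 to stabilise the developing double bond.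

Here the level is B3LYP-D3(BJ)/def2-SVP in the gas phase, energies are told in electronic energy and a barrier is measured from the minimum at the reactant end of the path, save where something else is named. By bond order is meant the Wiberg bond order in the IAO basis, by charge the IAO charge.

The bond to watch on the climb is S1-C2. Once 25% of the stretch of the path in which the bonds change lies behind, the electronic energy at B3LYP-D3(BJ)/def2-SVP in the gas phase has come to 14.2 kcal/mol above the minimum at the reactant end of the path; S1-C2 measures 2.21 Å (bond order 0.75).

Where does the transition state lie? The transition state is reached at 65% of the stretch of the path in which the bonds change. As for its position on the breaking bond, the blind forecast that the transition state would be late holds: early or late is judged here by the bond order: the breaking bond has come 74% of its way at the transition state (early under 40%, late over 60%), which makes it late; the place on the way, in per cent of the stretch, is a second measure. The blind forecast that the path would run in one stage holds: the path has a single stage.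

How high is the barrier? The calculation gives a 29.8 kcal/mol barrier at ωB97M-V/def2-TZVP//B3LYP-D3(BJ)/def2-SVP in the gas phase, in electronic energy, above the minimum at the reactant end of the path, beside a 21.4 kcal/mol barrier at B3LYP-D3(BJ)/def2-SVP in the gas phase, in electronic energy, above the minimum at the reactant end of the path. The blind forecast of 31.0 kcal/mol for the barrier in electronic energy above the minimum at the reactant end of the path at B3LYP-D3(BJ)/def2-SVP in the gas phase came out 9.6 kcal/mol too high.

The far side of the transition state brings S1-C2 back into view. Once 74% of the stretch of the path in which the bonds change lies behind, the electronic energy at B3LYP-D3(BJ)/def2-SVP in the gas phase has come to 21.3 kcal/mol above the minimum at the reactant end of the path; S1-C2 measures 2.75 Å (bond order 0.19).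

At 74% of that stretch the path is not yet at its end: the energy there lies 4.5 kcal/mol above the minimum at the product end of the path. The step as drawn carries a 16.8 kcal/mol reaction energy at B3LYP-D3(BJ)/def2-SVP in the gas phase, in electronic energy, between the minima at the two ends of the path.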